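I start with the groups on the reacting atoms, as drawn: `COC/[CH:7]=[CH:8]/[CH:4]=[CH:3]/C.c1coc([CH:5]=[O:1])n1>>COC[C@H:7]1[CH:8]=[CH:4][C@@H:3](C)[C@H:5](c2ncco2)[O:1]1`. C3 carries a methyl group. C7 carries a methoxymethyl group. C4 and C8 stand between them and carry only hydrogen. C5 is the aldehyde carbon, it carries an oxazole ring, and O1 is the aldehyde oxygen.

As drawn, from left to right, this step is a hetero-Diels-Alder reaction of a diene with a heterodienophile.

Two bonds form: C3-C5 and C7-O1. The product ring holds six atoms: O1, C5, C3, C4, C8 and C7. C4-C8 rises to a double bond. C3-C4 and C8-C7 each drop to a single bond. C5-O1 drops to a single bond.

How hard should this be? From the structures one would expect the strong, polar carbonyl pi bond to make this reaction harder than an all-carbon one. The forecaster reasoned that the diene would have to be held planar at the transition state. It reasoned that the oxazole ring should make C5 more electrophilic and lower the barrier a little.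

And how far should it go? The forecaster judged that two pi bonds would be traded for two sigma bonds and a ring. It expected the lost carbonyl pi bond and the substituted ring carbons to limit the gain. The step should come out clearly downhill, but less so than an all-carbon case would.

Now I fix my convention. Unless something else is named, barriers are counted from the separated molecules and given in electronic energy, in the gas phase, at ωB97M-V/def2-TZVP//B3LYP-D3(BJ)/def2-SVP. This step's numbers are for its exo transition state, which lies above the endo one.

The saddle point stands at a 20.6 kcal/mol barrier at ωB97M-V/def2-TZVP//B3LYP-D3(BJ)/def2-SVP in the gas phase, in electronic energy, above the separated molecules.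

The blind forecast of 25.0 kcal/mol for the barrier in electronic energy above the separated molecules at ωB97M-V/def2-TZVP//B3LYP-D3(BJ)/def2-SVP in the gas phase was 4.4 kcal/mol too high.

Next I move my zero to the complex. From there I read a 26.0 kcal/mol barrier at ωB97M-V/def2-TZVP//B3LYP-D3(BJ)/def2-SVP in the gas phase, in electronic energy, above the complex of the two partners. The gap between the two zeros has its own number. Counted from the complex of the two partners the barrier in electronic energy at B3LYP-D3(BJ)/def2-SVP in the gas phase is 7.8 kcal/mol higher than counted from the separated molecules. One caution: in a basis of this size each partner borrows the other's basis functions once the two are close, which lowers the complex and the transition state by a few kcal/mol against the separated molecules (basis-set superposition).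

Now I hold the structures still and vary the method. Keeping the structures of the saddle point and of the minima on both sides as B3LYP-D3(BJ)/def2-SVP gave them, the barrier in electronic energy above the separated molecules in the gas phase is 14.3 kcal/mol at B3LYP-D3(BJ)/def2-SVP, 19.5 kcal/mol at B3LYP-D3(BJ)/def2-TZVP, 18.1 kcal/mol at ωB97X-D/def2-SVP, 23.0 kcal/mol at ωB97X-D/def2-TZVP and 20.6 kcal/mol at ωB97M-V/def2-TZVP.

I take the shifts one at a time. With B3LYP-D3(BJ)/def2-SVP as the reference, B3LYP-D3(BJ)/def2-TZVP//B3LYP-D3(BJ)/def2-SVP gives a barrier, counted from the separated molecules, that is 5.2 kcal/mol higher, in electronic energy in the gas phase. A new functional comes next: with B3LYP-D3(BJ)/def2-SVP as the reference, ωB97X-D/def2-SVP//B3LYP-D3(BJ)/def2-SVP gives a barrier, counted from the separated molecules, that is 3.8 kcal/mol higher, in electronic energy in the gas phase. Both changes at once give the last shift: with B3LYP-D3(BJ)/def2-SVP as the reference, ωB97X-D/def2-TZVP//B3LYP-D3(BJ)/def2-SVP gives a barrier, counted from the separated molecules, that is 8.7 kcal/mol higher, in electronic energy in the gas phase.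

Then come the continuum models. The barrier, counted from the separated molecules, rises by 1.2 kcal/mol on the way from the gas phase into a conductor-like polarizable continuum model of toluene, at B3LYP-D3(BJ)/def2-SVP, in electronic energy. A second model of that medium comes next: the barrier, counted from the separated molecules, rises by 2.1 kcal/mol on the way from the gas phase into the SMD (solvation model based on density) continuum model of toluene, at B3LYP-D3(BJ)/def2-SVP, in electronic energy. I switch the medium: the barrier, counted from the separated molecules, rises by 2.2 kcal/mol on the way from the gas phase into a conductor-like polarizable continuum model of acetonitrile, at B3LYP-D3(BJ)/def2-SVP, in electronic energy. One model remains: the barrier, counted from the separated molecules, rises by 2.6 kcal/mol on the way from the gas phase into the SMD (solvation model based on density) continuum model of acetonitrile, at B3LYP-D3(BJ)/def2-SVP, in electronic energy.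

Where does the step lead? The separated sides show a -28.6 kcal/mol reaction energy at ωB97M-V/def2-TZVP//B3LYP-D3(BJ)/def2-SVP in the gas phase, in electronic energy, between the separate, relaxed molecules of the two sides. The path shows a -17.9 kcal/mol reaction energy at ωB97M-V/def2-TZVP//B3LYP-D3(BJ)/def2-SVP in the gas phase, in electronic energy, between the minima at the two ends of the path. Another method shows a -12.5 kcal/mol reaction energy at B3LYP-D3(BJ)/def2-SVP in the gas phase, in electronic energy, between the minima at the two ends of the path.

The blind forecast of -18.0 kcal/mol for the reaction energy in electronic energy between the separate, relaxed molecules of the two sides at ωB97M-V/def2-TZVP//B3LYP-D3(BJ)/def2-SVP in the gas phase was 10.6 kcal/mol too high.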